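We begin with the frontier orbital energies of the two molecules in the step on the board, `CC(=O)[C:7]#[N+:2][S-:9].C1CC1[C:3](C1CC1)=[O:8]>>CC(=O)[C:7]1=[N:2][S:9][C:3](C2CC2)(C2CC2)[O:8]1`. Partner A is `CC(=O)[C:7]#[N+:2][S-:9]`, which bears N2, C7 and S9, and partner B is `[O:8]=[C:3](C1CC1)C1CC1`, which bears C3 and O8. Partner A carries the HOMO of partner A at -6.5 eV at B3LYP-D3(BJ)/def2-SVP and the LUMO of partner A at -2.7 eV at B3LYP-D3(BJ)/def2-SVP. Partner B carries the HOMO of partner B at -6.8 eV at B3LYP-D3(BJ)/def2-SVP and the LUMO of partner B at -0.6 eV at B3LYP-D3(BJ)/def2-SVP. Which filled orbital do we pair with which empty one? Crossing the two partners, the gap from the HOMO of partner B to the LUMO of partner A at B3LYP-D3(BJ)/def2-SVP, 4.1 eV, is smaller than the gap from the HOMO of partner A to the LUMO of partner B at B3LYP-D3(BJ)/def2-SVP, 6.0 eV.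

The step drawn here, read from left to right, is a 1,3-dipolar cycloaddition of a nitrile sulfide to a carbonyl group.

Let us read the drawing. The product has a five-membered ring. Two bonds form, C7-O8 and S9-C3. The drawn triple bond C7-N2 becomes a double bond, and O8-C3 drops to a single bond. C7 bears the acetyl group, and C3 bears two cyclopropyl rings. What do these groups and bonds look like at the saddle point, and how does the path reach it?

The optimised structure has 1.86 Å for C7-O8 and 2.66 Å for S9-C3 at the transition state. The path runs in one stage, and the saddle point has a single imaginary frequency of 392i cm-1.

We take up the bond changes with one convention: bond orders are Wiberg bond orders in the IAO basis and charges are IAO charges, at B3LYP-D3(BJ)/def2-SVP. How far has each new bond come? In the calculation, C7-O8 has covered 37% of the way to its product bond order at the transition state, and S9-C3 has covered 34% of the way to its product bond order. Which of the two has come further? At the transition state, C7-O8 and S9-C3 are about equally far along. The old multiple bonds carry C7-N2 with a bond order of 2.10 at the transition state and O8-C3 with a bond order of 1.42. Where does this place the saddle point between the two ends? On average the two forming bonds stand at 35% of their change in bond order, and the transition state is early.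

What does it cost to bend each partner into shape? For the energies from here on, energies are given in free energy (harmonic, 1 atm) at ωB97M-V/def2-TZVP//B3LYP-D3(BJ)/def2-SVP in the gas phase and a barrier is counted from the separated molecules, unless something else is named. The electronic distortion energy of partner A at B3LYP-D3(BJ)/def2-SVP in the gas phase, 20.2 kcal/mol, is larger than that of partner B, 7.0 kcal/mol. Against this stands an electronic interaction energy of -23.1 kcal/mol between the two distorted partners at the transition state at B3LYP-D3(BJ)/def2-SVP in the gas phase. The 20.2 kcal/mol of electronic energy to distort partner A, the 7.0 kcal/mol of electronic energy to distort partner B and the electronic interaction energy of -23.1 kcal/mol between them add up to the barrier of 4.1 kcal/mol in electronic energy above the separated molecules at B3LYP-D3(BJ)/def2-SVP in the gas phase.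

How high is the climb from the separated molecules? The calculation gives a barrier of 20.5 kcal/mol above the separated molecules, in free energy (harmonic, 1 atm) at ωB97M-V/def2-TZVP//B3LYP-D3(BJ)/def2-SVP in the gas phase. And where does the step end? It ends with a reaction energy of -19.8 kcal/mol between the separate, relaxed molecules of the two sides, in free energy (harmonic, 1 atm) at ωB97M-V/def2-TZVP//B3LYP-D3(BJ)/def2-SVP in the gas phase.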